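Let us begin with what the forecaster could see: the drawn reaction `CC[N:8]=[N+:6]=[N-:2].C[C:4]#[C:7]c1ccco1>>CC[n:8]1[n:6][n:2][c:7](-c2ccco2)[c:4]1C`, the bonds that change, the level, the medium and the question asked. What it could not see was any number from the calculation, and we keep those covered on our board until its reasoning is told. So we read the drawing first.

As drawn, from left to right, this step is a 1,3-dipolar cycloaddition of an azide to an alkyne.

Partner A is `CC[N:8]=[N+:6]=[N-:2]`, which bears N2, N6 and N8, and partner B is `C[C:4]#[C:7]c1ccco1`, which bears C4 and C7. On the board, N8 carries the ethyl group, N6 stands in the middle of the azide, and N2 is its far end. C4 carries the methyl group and C7 carries the furan ring. The new bonds are N8-C4 and N2-C7, and the product holds a five-membered ring of three nitrogens and two carbons.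

The forecaster judged partner A a modest dipole. It reasoned that partner B would get no strong electronic activation from its methyl group. The forecaster expected the methyl group on C4 and the approach of N8 to that carbon to push the barrier slightly above the average for such reactions. The forecaster pictured the furan ring stabilising partial charge at C7. It expected the N2-C7 distance to be a little shorter than the N8-C4 distance, and that the difference should be small. It reasoned that two new sigma bonds would be gained for two pi bonds lost. The forecaster expected an early transition state with long forming bonds, since the step should be strongly exothermic.

With all of that written on the left of the board, we uncover the calculation and take one question at a time. We start at the saddle point, which carries a single imaginary frequency of 398i cm-1. Now the bond at the ethyl-bearing nitrogen. The optimised structure has N8-C4 at 2.17 Å at the transition state. The forecast of 2.32 Å for N8-C4 was 0.15 Å too long, which counts as a hit. On the furyl side of the ring, the same structure has N2-C7 at 2.24 Å. The forecast of 2.22 Å for N2-C7 was 0.02 Å too short, which counts as a hit. Set side by side, N2-C7 at the transition state, 2.24 Å, is longer than N8-C4, 2.17 Å. So the forecast that N2-C7 would be the shorter of the two does not hold. For comparison, the finished ring has N8-C4 at 1.36 Å at the product end of the path and N2-C7 at 1.37 Å.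

Next we look at the bonding itself. The bond orders are of Wiberg's kind, in the IAO basis and the charges are IAO charges, at B3LYP-D3(BJ)/def2-SVP. The two forming bonds stand at a bond order of 0.28 for N8-C4 at the transition state and a bond order of 0.27 for N2-C7. The multiple bonds of the two partners still carry a bond order of 1.45 for N8-N6, a bond order of 2.15 for N6-N2 and a bond order of 2.38 for C4-C7. How far have the forming bonds come? N8-C4 has made 22% of its change in bond order, and N2-C7 has made 21% of its change in bond order. On average the two forming bonds stand at 21% of their change in bond order. As for the position of the saddle point on the path, the blind forecast that the transition state would be early holds: the transition state is early. Along the path the bonds change in one stage, and along the path N8-C4 and N2-C7 change together. The motion across the saddle point divides like this: N8-C4 makes up 45% of the stretching of the two forming bonds in the imaginary mode, and N2-C7 makes up 55% of the stretching of the two forming bonds in the imaginary mode.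

Does any charge cross between the partners at this point? Partner A has given up 0.03 e of charge at the transition state, and partner B has taken up 0.03 e of charge at the transition state.

That leaves the energy, which we saved for the end of the board. The setting, unless another is named: enthalpy, ωB97M-V/def2-TZVP//B3LYP-D3(BJ)/def2-SVP, the gas phase, with a barrier measured from the separated molecules. From one side of the arrow to the other, the calculation gives a reaction energy of -72.3 kcal/mol at ωB97M-V/def2-TZVP//B3LYP-D3(BJ)/def2-SVP in the gas phase, in enthalpy, between the separate, relaxed molecules of the two sides. What does the climb consist of? The 17.0 kcal/mol of electronic energy to distort partner A, the 11.7 kcal/mol of electronic energy to distort partner B and the electronic interaction energy of -12.8 kcal/mol between them add up to the barrier of 15.9 kcal/mol in electronic energy above the separated molecules at B3LYP-D3(BJ)/def2-SVP in the gas phase. The electronic distortion energy of partner B at B3LYP-D3(BJ)/def2-SVP in the gas phase, 11.7 kcal/mol, is smaller than that of partner A, 17.0 kcal/mol. Finally, the climb comes out as a barrier of 21.3 kcal/mol at ωB97M-V/def2-TZVP//B3LYP-D3(BJ)/def2-SVP in the gas phase, in enthalpy, above the separated molecules. The blind forecast of 26.0 kcal/mol for the barrier in enthalpy above the separated molecules at ωB97M-V/def2-TZVP//B3LYP-D3(BJ)/def2-SVP in the gas phase was 4.7 kcal/mol too high.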